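In `C[CH2:5][CH2:4][C@@H:7](C)[C:3]#[N:9]` the cyano group, C3 and N9, sits on C7, which also bears a methyl group. C7 is joined to the methylene carbon C4, and C4 to C5, a carbon that holds H5 and a methyl group. Counted along the chain, H5, C5, C4, C7, C3 and N9 stand in one row.

Which bonds must change to reach `[CH2:4]=[CH:5]C` and `C[CH:7]=[C:3]=[NH:9]`? N9-H5 forms. C5-H5 breaks and C4-C7 breaks, so the chain falls into two molecules. C5-C4 rises to a double bond, and C7-C3 rises to a double bond as well, while C3-N9 drops from a triple to a double bond. The whole reaction is `C[CH2:5][CH2:4][C@@H:7](C)[C:3]#[N:9]>>C[CH:5]=[CH2:4].C[CH:7]=[C:3]=[NH:9]`.

What shape does the saddle point take? There the reacting atoms form a ring of six atoms. The saddle point and the minima on both sides of it were optimised at B3LYP-D3(BJ)/def2-SVP; every other level enters as a single point on those geometries.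

How high is the barrier at the level of the geometries, and what do the other levels make of it? The convention comes ahead of any energy: barriers are counted from the minimum at the reactant end of the path; unless something else is named they are given in electronic energy, in the gas phase, at B3LYP-D3(BJ)/def2-SVP.

For the transfer of H5 to N9, the geometry's own level gives a barrier of 64.2 kcal/mol in electronic energy above the minimum at the reactant end of the path at B3LYP-D3(BJ)/def2-SVP in the gas phase.

What comes out when the dispersion term is left off? The single points yield a barrier of 65.1 kcal/mol in electronic energy above the minimum at the reactant end of the path at B3LYP/def2-SVP//B3LYP-D3(BJ)/def2-SVP in the gas phase.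

And with the other functional and the other basis set? Here the calculation finds a barrier of 72.4 kcal/mol in electronic energy above the minimum at the reactant end of the path at ωB97M-V/def2-TZVP//B3LYP-D3(BJ)/def2-SVP in the gas phase.

Where do the two fragments end up against the nitrile? The optimised minima show a reaction energy in electronic energy between the minima at the two ends of the path at B3LYP-D3(BJ)/def2-SVP in the gas phase that comes to 43.8 kcal/mol. The level that lacks the dispersion term has a reaction energy in electronic energy between the minima at the two ends of the path at B3LYP/def2-SVP//B3LYP-D3(BJ)/def2-SVP in the gas phase that comes to 41.7 kcal/mol. The remaining level delivers a reaction energy in electronic energy between the minima at the two ends of the path at ωB97M-V/def2-TZVP//B3LYP-D3(BJ)/def2-SVP in the gas phase that comes to 46.8 kcal/mol.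

How do the barriers differ from that of the geometry's own level? Set against B3LYP-D3(BJ)/def2-SVP, B3LYP/def2-SVP//B3LYP-D3(BJ)/def2-SVP moves the barrier, counted from the minimum at the reactant end of the path, by 0.9 kcal/mol, which counts as about the same, both in electronic energy in the gas phase.

Set against B3LYP-D3(BJ)/def2-SVP, ωB97M-V/def2-TZVP//B3LYP-D3(BJ)/def2-SVP raises the barrier, counted from the minimum at the reactant end of the path, by 8.2 kcal/mol, both in electronic energy in the gas phase.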